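A chlorine on one ring carbon, a trifluoromethyl group on the next, and a ketone further round the ring: that is what the drawing offers a chemist to work with. The reaction as drawn is `FC(F)(F)[C:2]1=[C:5](Cl)[CH2:8][C:6](=[O:7])[CH2:4]1>>[O+:7]#[C-:6].FC(F)(F)[C:2]([C:5](Cl)=[CH2:8])=[CH2:4]`. The ketone `[O:7]=[C:6]1[CH2:8][C:5](Cl)=[C:2](C(F)(F)F)[CH2:4]1` is a five-membered ring. Two methylene groups, C4 and C8, flank the carbonyl carbon C6, which carries O7. C4 is bonded to C2, the alkene carbon with the trifluoromethyl group. C8 is bonded to C5, the alkene carbon with the chlorine. C2 and C5 are joined by the double bond of the ring.

Across the arrow, C6 and O7 have left as carbon monoxide `[C-:6]#[O+:7]`, and the remaining four carbons stand as the diene `[CH2:8]=[C:5](Cl)[C:2](=[CH2:4])C(F)(F)F`. C8-C6 breaks and C4-C6 breaks. C8-C5 rises to a double bond, C2-C4 rises to a double bond, and C5-C2 drops to a single bond. C6-O7 is drawn double on the left and triple on the right. C4 and C8 become the two methylene ends of the diene, while the chlorine stays on C5 and the trifluoromethyl group stays on C2.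

The step drawn here, read from left to right, is a cheletropic loss of carbon monoxide from a cyclic ketone to a diene.

From the structures one would expect a single passage through one transition state, with no intermediate along the way. The forecaster reasoned that the ring would give up a strong carbon-carbon bond on each side of C6. It thought the developing conjugation and the carbon monoxide would pay that back only in part, and it concluded that the barrier should be high. The forecaster argued that two ring bonds would be traded for a pi bond and a strong triple bond, and it expected a transition state sitting central on the path, neither clearly early nor late.

The two substituents were thought to break the symmetry. The forecaster pictured a small positive charge building on the ring carbon whose bond to C6 would stretch more. It reasoned, mistakenly, that a chlorine lone pair on C5 could feed such a charge next to C8 (a charge on C8 would be allylic, shared with C2 and not with the middle carbon C5 or its chlorine), and it thought the trifluoromethyl group on C2 would work against such a charge next to C4. The forecaster expected C8-C6 to stretch first, and it expected C4-C6 to come next within the same stage.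

With the drawing read, the path itself can be followed from the ketone toward the diene. What follows is electronic energy at B3LYP-D3(BJ)/def2-SVP in the gas phase wherever nothing else is named, with each barrier counted from the minimum at the reactant end of the path. Bond orders are Wiberg bond orders in the IAO basis.

The two bonds to C6 are the thing to watch on the way up. 4% into the stretch of the path in which the bonds change, the electronic energy at B3LYP-D3(BJ)/def2-SVP in the gas phase stands at 19.3 kcal/mol above the minimum at the reactant end of the path; C8-C6 is 1.63 Å long (bond order 0.88), C4-C6 is 1.59 Å long (0.91).

Where does the transition state lie? The transition state lies at 52% of the stretch of the path in which the bonds change. And how high is that top? At the top the calculation has a barrier in electronic energy above the minimum at the reactant end of the path at B3LYP-D3(BJ)/def2-SVP in the gas phase that comes to 54.8 kcal/mol. Beside it stands a barrier in electronic energy above the minimum at the reactant end of the path at ωB97M-V/def2-TZVP//B3LYP-D3(BJ)/def2-SVP in the gas phase that comes to 56.4 kcal/mol. The blind forecast of 47.0 kcal/mol for the barrier in electronic energy above the minimum at the reactant end of the path at B3LYP-D3(BJ)/def2-SVP in the gas phase came out 7.8 kcal/mol too low.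

Now the shape of the path and the position of its summit. On the shape, the blind forecast that the path would run in one stage holds: the path runs in one stage. The forecast that the transition state would be central holds: judged by how far the bond changes have come, the transition state is central.

The two bonds to C6 are the next thing to ask about: do they change in concert, or one after the other? C8-C6 reaches half of its change at 46% of the stretch of the path in which the bonds change, and C4-C6 reaches half of its change at 48% of that stretch. C8-C6 and C4-C6 are about equally far along at the transition state. The blind forecast that C8-C6 would change before C4-C6 along the path stays open: the calculation does not settle it.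

Past the top, the lengths and bond orders of the same two bonds are what to read again. 75% into the stretch of the path in which the bonds change, the electronic energy at B3LYP-D3(BJ)/def2-SVP in the gas phase stands at 48.1 kcal/mol above the minimum at the reactant end of the path; C8-C6 is 2.42 Å long (bond order 0.15), C4-C6 is 2.37 Å long (0.16). The point at 75% of that stretch is not the path's end: its energy stands 18.5 kcal/mol above the minimum at the product end of the path. The calculation gives a 29.6 kcal/mol reaction energy in electronic energy between the minima at the two ends of the path at B3LYP-D3(BJ)/def2-SVP in the gas phase. With the geometries unchanged, a better level, ωB97M-V/def2-TZVP, gives this step a reaction energy of +24.9 kcal/mol.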